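`CC(=O)c1ccc([C:4](=O)[O:9]/[CH:5]=[CH:1]\[C:3](C)=[O:2])cc1>>CC(=O)c1ccc([C:4](=O)[O:2]/[C:3](C)=[CH:1]\[CH:5]=[O:9])cc1`

`C[C:3](=[O:2])/[CH:1]=[CH:5]\[O:9][C:4](=O)c1cc(F)cc(F)c1>>C/[C:3]([O:2][C:4](=O)c1cc(F)cc(F)c1)=[CH:1]/[CH:5]=[O:9]`

One class holds both reactions shown: taken from left to right as drawn, either one is a 1,5-shift of an acyl group between the two oxygens of an enol ester of a 1,3-dicarbonyl compound.

In the 4-acetylphenyl member and the 3,5-difluorophenyl member alike, the atoms whose bonds change are the acyl carbon C4 and a chain of O2, C3, C1, C5 and O9, with a methyl group on C3. On the left-hand side of each reaction stands an enol ester: C4 is bonded to O9, O9 to C5, C5 carries a double bond to C1, and C1 is joined to C3, whose double bond to O2 makes a ketone carbonyl. On the right-hand side stands an enol ester again, now with its acyl group on O2 and with an aldehyde carbonyl at C5. O2-C4 forms, and O9-C4 breaks. C3-C1 rises to a double bond, C5-O9 rises to a double bond, O2-C3 drops to a single bond, and C1-C5 drops to a single bond. The one group that is changed is the aryl group on C4: a 4-acetylphenyl ring in the 4-acetylphenyl member, a 3,5-difluorophenyl ring in the 3,5-difluorophenyl member. On both sides of each reaction this ring is bonded directly to C4, an atom whose bonds change. Its acetyl group stands para to the ring carbon bearing C4, and the two fluorine atoms stand meta to that carbon.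

One definition serves both members: right-hand side less left-hand side, taken between the reactant and the product, each at its lowest located minimum; the same structures, those optimised at B3LYP-D3(BJ)/def2-SVP, are used at both levels; which member has the lower, that is the more negative, reaction energy is said only for differences above 1.0 kcal/mol; only the level changes; the reaction energies stay electronic and in the gas phase.

The 4-acetylphenyl member's reaction energy at M06-2X/def2-TZVP amounts to 5.2 kcal/mol, the 3,5-difluorophenyl member's to 3.3 kcal/mol: a difference of 1.9 kcal/mol, and the 3,5-difluorophenyl member lies lower.

For the reaction energy at ωB97M-V/def2-TZVP the calculation returns 5.4 kcal/mol for the 4-acetylphenyl member and 3.3 kcal/mol for the 3,5-difluorophenyl member: the 3,5-difluorophenyl member is lower in reaction energy by 2.1 kcal/mol.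

The 3,5-difluorophenyl member's reaction energy less the 4-acetylphenyl member's equals the energy of an exchange on paper, in which the 3,5-difluorophenyl member's reaction runs forwards and the 4-acetylphenyl member's backwards.

As the level changes, the 4-acetylphenyl member's reaction energy shifts by +0.2 kcal/mol, the 3,5-difluorophenyl member's by 0.0 kcal/mol; with its sign, the difference is -1.9 kcal/mol before and -2.1 kcal/mol after the change, 0.2 kcal/mol apart.

Within the class (310 counted pairs from 234 reactions), the median shift of a reaction energy is 0.1 kcal/mol in size, the median change of a difference 0.2 kcal/mol; eight in ten differences change by 0.3 kcal/mol or less; ranking is possible at M06-2X/def2-TZVP for 93 pairs: at ωB97M-V/def2-TZVP the ranking comes out the same in 84, opposite in none, too close to call in 9; this pair is part of that count.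

If the pair is a new one of this class, take the difference at ωB97M-V/def2-TZVP to be its value at M06-2X/def2-TZVP: within 0.3 kcal/mol of that value eight times out of ten; in 84 of the 93 ranked pairs the lower member stays the same; for a single reaction energy the median shift, 0.1 kcal/mol, is not above the 0.2 kcal/mol by which a difference changes; agreement between the two settings is counted; the accuracy of either level is a separate matter.

This pair's own difference changes by 0.2 kcal/mol between the two settings, within the rule's 0.3 kcal/mol; the ranking is the same both times: the 3,5-difluorophenyl member lies lower at M06-2X/def2-TZVP and at ωB97M-V/def2-TZVP.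

How often such an estimate holds was counted on some computed cases of the class; for further cases it may hold less often.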